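Reaction for today: `COC(=O)[C:1]1=[C:7](C(F)F)[CH2:4][S:2](=O)(=O)[CH2:8]1>>COC(=O)[C:1]([C:7](C(F)F)=[CH2:4])=[CH2:8].O=[S:2]=O`.

First reaction on seeing these structures: the forecaster thought that the ring would shed sulfur dioxide in one motion. The step drawn here, read from left to right, is a cheletropic loss of sulfur dioxide from a 3-sulfolene to a diene.

Reading the drawing, the ring has five atoms: S2, C4, C7, C1 and C8. S2 carries two oxygens and is bonded to the methylene carbons C4 and C8. C1 bears the ester group and C7 bears the difluoromethyl group, and these two ring carbons share the double bond. C4-S2 and C8-S2 break. C7-C1 drops to a single bond, while C4-C7 and C1-C8 rise to double bonds. In the product C4 and C8 are the two methylene ends of the diene, and S2 leaves with its two oxygens.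

The forecaster assumed that the electrons of the two breaking bonds would reorganise into the new diene. The forecaster reasoned that two strong sigma bonds would have to stretch before the diene gained its conjugation. The forecaster pictured the substituents acting mainly through the product. The ester group should conjugate with the new double bond between C1 and C8, and the difluoromethyl group should act as a mild inductive acceptor. Both groups should lower the diene relative to the sulfone and slightly loosen the ring. The forecaster expected that to shave a little off the barrier.

The forecaster thought that both carbon-sulfur bonds would need to stretch a good deal before the sulfur dioxide could be released. From this it expected a central transition state. The forecaster reasoned, mistakenly, that developing density at C8 should spread into the carbonyl of the ester group on C1, when in fact the ring double bond conjugates that carbonyl with density at C4, not at C8. It expected C8-S2 to be the longer of the two bonds at the transition state and C4-S2 the shorter.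

Now the calculation. Energies are given in electronic energy at ωB97M-V/def2-TZVP//B3LYP-D3(BJ)/def2-SVP in the gas phase, unless something else is named, and a barrier is counted from the reactant at its lowest located minimum. By bond order is meant the Wiberg bond order in the IAO basis, by charge the IAO charge, at B3LYP-D3(BJ)/def2-SVP.

The climb out of the ring comes to a barrier of 35.7 kcal/mol in electronic energy above the reactant at its lowest located minimum at ωB97M-V/def2-TZVP//B3LYP-D3(BJ)/def2-SVP in the gas phase. The blind forecast of 33.0 kcal/mol for the barrier in electronic energy above the reactant at its lowest located minimum at ωB97M-V/def2-TZVP//B3LYP-D3(BJ)/def2-SVP in the gas phase lies 2.7 kcal/mol under the calculated value. For the step as a whole the calculation has a reaction energy in electronic energy between the separate, relaxed molecules of the two sides at ωB97M-V/def2-TZVP//B3LYP-D3(BJ)/def2-SVP in the gas phase that comes to 17.7 kcal/mol.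

On to the geometry. The ring starts with C4-S2 measuring 1.83 Å at the reactant end of the path and C8-S2 measuring 1.84 Å. At the saddle point the optimised structure has C4-S2 measuring 2.41 Å at the transition state. The forecast of 2.28 Å for C4-S2 is 0.13 Å shorter than the calculated value and counts as a hit. The other breaking bond comes next, with C8-S2 measuring 2.25 Å. The forecast of 2.40 Å for C8-S2 is 0.15 Å longer than the calculated value and counts as a hit. But the guess that C8-S2 would be the longer of the two bonds does not hold: C4-S2 is the longer.

Now the electrons at the saddle point. The two bonds to sulfur carry a C4-S2 bond order of 0.29 and a C8-S2 bond order of 0.37. The carbon skeleton has a C4-C7 bond order of 1.43, a C1-C8 bond order of 1.35 and a C7-C1 bond order of 1.38. The charge on sulfur runs from 1.93 e on S2 at the reactant end of the path to 1.53 e on S2 at the transition state.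

How far have the two bonds come at this point? C4-S2 stands at 61% of its change in bond order, and C8-S2 stands at 50% of its change in bond order. On average the two breaking bonds stand at 55% of their change in bond order. The blind forecast that the transition state would be central holds: the transition state is central.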